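How high is the barrier for the addition of `C/[CH:8]=[S+:5]/[O-:3]` across the triple bond of `C[C:1]#[C:4]C`, and how far does that number differ from level to level?

At the saddle point the reacting atoms form a ring of five atoms: C8, S5, O3, C4 and C1. Two bonds form, C8-C1 and O3-C4. C8-S5 drops to a single bond, and C1-C4 goes from the triple bond of `CC#CC` to the double bond drawn in `CC1=C(C)[C@H](C)SO1`. The saddle point and the minima on both sides were optimised at B3LYP-D3(BJ)/def2-SVP in gas phase, and every other level here is a single point on those geometries. Two questions stand open. What barrier and reaction energy does each level give, and what is its shift against the level of the geometries?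

Unless something else is named, an energy here is an electronic energy at B3LYP-D3(BJ)/def2-SVP in the gas phase, and a barrier is counted from the separated molecules. For this step the calculation gives a barrier of 13.2 kcal/mol in electronic energy above the separated molecules at B3LYP-D3(BJ)/def2-SVP in the gas phase. Beside it stands a reaction energy in electronic energy between the separate, relaxed molecules of the two sides at B3LYP-D3(BJ)/def2-SVP in the gas phase that comes to -61.8 kcal/mol.

The first single point keeps the name of the method and changes the basis set. That level yields a barrier of 20.5 kcal/mol in electronic energy above the separated molecules at B3LYP-D3(BJ)/def2-TZVP//B3LYP-D3(BJ)/def2-SVP in the gas phase. With it comes a reaction energy in electronic energy between the separate, relaxed molecules of the two sides at B3LYP-D3(BJ)/def2-TZVP//B3LYP-D3(BJ)/def2-SVP in the gas phase that comes to -43.7 kcal/mol. Set against B3LYP-D3(BJ)/def2-SVP, B3LYP-D3(BJ)/def2-TZVP//B3LYP-D3(BJ)/def2-SVP raises the barrier, counted from the separated molecules, by 7.3 kcal/mol, both in electronic energy in the gas phase.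

One more level of this family comes next. Its single point yields a barrier of 20.6 kcal/mol in electronic energy above the separated molecules at B3LYP/6-31G(d)//B3LYP-D3(BJ)/def2-SVP in the gas phase. The other side of the step stands at a reaction energy in electronic energy between the separate, relaxed molecules of the two sides at B3LYP/6-31G(d)//B3LYP-D3(BJ)/def2-SVP in the gas phase that comes to -53.3 kcal/mol. Set against B3LYP-D3(BJ)/def2-SVP, B3LYP/6-31G(d)//B3LYP-D3(BJ)/def2-SVP raises the barrier, counted from the separated molecules, by 7.4 kcal/mol, both in electronic energy in the gas phase.

A second family of levels starts on the basis set of the geometries. Here the calculation has a barrier of 18.2 kcal/mol in electronic energy above the separated molecules at ωB97X-D/def2-SVP//B3LYP-D3(BJ)/def2-SVP in the gas phase. Next to it stands a reaction energy in electronic energy between the separate, relaxed molecules of the two sides at ωB97X-D/def2-SVP//B3LYP-D3(BJ)/def2-SVP in the gas phase that comes to -66.1 kcal/mol. Set against B3LYP-D3(BJ)/def2-SVP, ωB97X-D/def2-SVP//B3LYP-D3(BJ)/def2-SVP raises the barrier, counted from the separated molecules, by 5.0 kcal/mol, both in electronic energy in the gas phase.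

The same method then goes onto another basis set. The saddle point now lies at a barrier of 19.9 kcal/mol in electronic energy above the separated molecules at ωB97X-D/6-311+G(d,p)//B3LYP-D3(BJ)/def2-SVP in the gas phase. The single points on the minima provide a reaction energy in electronic energy between the separate, relaxed molecules of the two sides at ωB97X-D/6-311+G(d,p)//B3LYP-D3(BJ)/def2-SVP in the gas phase that comes to -58.5 kcal/mol. Set against B3LYP-D3(BJ)/def2-SVP, ωB97X-D/6-311+G(d,p)//B3LYP-D3(BJ)/def2-SVP raises the barrier, counted from the separated molecules, by 6.7 kcal/mol, both in electronic energy in the gas phase.

The final level shares its basis set with the first single point of this answer. Its single points yield a barrier of 23.1 kcal/mol in electronic energy above the separated molecules at ωB97M-V/def2-TZVP//B3LYP-D3(BJ)/def2-SVP in the gas phase. They also provide a reaction energy in electronic energy between the separate, relaxed molecules of the two sides at ωB97M-V/def2-TZVP//B3LYP-D3(BJ)/def2-SVP in the gas phase that comes to -50.4 kcal/mol. Set against B3LYP-D3(BJ)/def2-SVP, ωB97M-V/def2-TZVP//B3LYP-D3(BJ)/def2-SVP raises the barrier, counted from the separated molecules, by 9.9 kcal/mol, both in electronic energy in the gas phase.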